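In `COC(OC)[C:8]([O:3][CH2:7][CH:9]=[CH2:2])=[CH2:5]` the oxygen O3 joins two unsaturated fragments. On one side it is bonded to C8, which carries the terminal methylene C5 through a double bond and, as its remaining substituent, a carbon that bears two methoxy groups. On the other side O3 is bonded to the methylene C7 of an allyl group, whose C9 is doubly bonded to the terminal C2. The atoms C5, C8, O3, C7, C9 and C2 thus make up a continuous chain with a double bond at each end.

The product `COC(OC)[C:8](=[O:3])[CH2:5][CH2:2][CH:9]=[CH2:7]` tells what has to happen along that chain. C5-C2 forms between the two termini, and O3-C7 breaks in the middle. C8-O3 rises to a double bond, giving the ketone, and C7-C9 rises to a double bond, giving the new terminal alkene. C5-C8 drops to a single bond, and C9-C2 drops to a single bond. The carbon with the two methoxy groups stays attached to C8 and takes no part in the bond changes as drawn.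

At the saddle point the reacting atoms form a ring of six atoms, in a boat shape. This saddle point and the minima on both sides of it were optimised at B3LYP-D3(BJ)/def2-SVP in the gas phase; each further level enters as a single point on those structures. How high is the barrier of this rearrangement, and what does each of the further levels make of it? A convention is needed before any energy is quoted: unless something else is named, an energy here is an electronic energy at B3LYP-D3(BJ)/def2-SVP in the gas phase, and a barrier is counted from the reactant at its lowest located minimum.

On these structures, with the saddle point and the minima on both sides kept as optimised at B3LYP-D3(BJ)/def2-SVP, the barrier in electronic energy above the reactant at its lowest located minimum in the gas phase comes to 28.8 kcal/mol at B3LYP-D3(BJ)/def2-SVP, 29.8 kcal/mol at B3LYP/6-31G(d), 31.9 kcal/mol at PBE0-D3(BJ)/def2-SVP, 30.6 kcal/mol at PBE0-D3(BJ)/def2-TZVP and 33.5 kcal/mol at ωB97X-D/6-311+G(d,p).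

The reaction energies form a separate question. The geometry's own level yields a -19.5 kcal/mol reaction energy in electronic energy between the separate, relaxed molecules of the two sides at B3LYP-D3(BJ)/def2-SVP in the gas phase. The single points begin with a -20.9 kcal/mol reaction energy in electronic energy between the separate, relaxed molecules of the two sides at B3LYP/6-31G(d)//B3LYP-D3(BJ)/def2-SVP in the gas phase. Next come a -20.7 kcal/mol reaction energy in electronic energy between the separate, relaxed molecules of the two sides at PBE0-D3(BJ)/def2-SVP//B3LYP-D3(BJ)/def2-SVP in the gas phase and a -20.4 kcal/mol reaction energy in electronic energy between the separate, relaxed molecules of the two sides at PBE0-D3(BJ)/def2-TZVP//B3LYP-D3(BJ)/def2-SVP in the gas phase. The series closes with a -21.9 kcal/mol reaction energy in electronic energy between the separate, relaxed molecules of the two sides at ωB97X-D/6-311+G(d,p)//B3LYP-D3(BJ)/def2-SVP in the gas phase.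

What remains is the displacement of the barrier for this one saddle point, taken in the same order of levels. Set against B3LYP-D3(BJ)/def2-SVP, PBE0-D3(BJ)/def2-SVP//B3LYP-D3(BJ)/def2-SVP raises the barrier, counted from the reactant at its lowest located minimum, by 3.1 kcal/mol, both in electronic energy in the gas phase. Set against B3LYP-D3(BJ)/def2-SVP, PBE0-D3(BJ)/def2-TZVP//B3LYP-D3(BJ)/def2-SVP raises the barrier, counted from the reactant at its lowest located minimum, by 1.8 kcal/mol, both in electronic energy in the gas phase. Set against B3LYP-D3(BJ)/def2-SVP, ωB97X-D/6-311+G(d,p)//B3LYP-D3(BJ)/def2-SVP raises the barrier, counted from the reactant at its lowest located minimum, by 4.7 kcal/mol, both in electronic energy in the gas phase.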